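`C[c:3]1[n:6][n:10][cH:8][n:11][n:4]1.CO/[CH:1]=[CH:7]/[N+](=O)[O-]`

How much does the barrier of this step depend on the level of theory?

Start with the bonds. Two have to be made, C3-C1 and C8-C7, in this reaction: `C[c:3]1[n:6][n:10][cH:8][n:11][n:4]1.CO/[CH:1]=[CH:7]/[N+](=O)[O-]>>CO[C@@H:1]1[C@:3]2(C)[N:6]=[N:10][C@@H:8]([N:11]=[N:4]2)[C@H:7]1[N+](=O)[O-]`. No bond breaks outright. C1-C7 drops to a single bond, and so do C3-N4, C3-N6, N11-C8 and N10-C8, while N4-N11 and N6-N10 each rise to a double bond. C3 and C8 stand opposite each other in the six-membered ring. C3 carries the methyl group, C1 the methoxy group and C7 the nitro group, so the two alkene carbons become a bridge across that ring.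

As drawn, from left to right, this step is a Diels-Alder reaction of an azine with an alkene.

The saddle point and the minima on both sides were optimised at B3LYP-D3(BJ)/def2-SVP. Every other level is a single point on those same geometries. That leaves three questions for you. What does each other level do to the barrier? How high is the barrier at each level? What reaction energy does each level give?

What follows is electronic energy at B3LYP-D3(BJ)/def2-SVP in the gas phase wherever nothing else is named, with each barrier counted from the separated molecules.

Take the shifts one level at a time, beginning with the level that shares the basis set of the reference. With B3LYP-D3(BJ)/def2-SVP as the reference, B3LYP/def2-SVP//B3LYP-D3(BJ)/def2-SVP gives a barrier, counted from the separated molecules, that is 11.0 kcal/mol higher, in electronic energy in the gas phase. Now keep the functional of the reference and change the basis set. With B3LYP-D3(BJ)/def2-SVP as the reference, B3LYP-D3(BJ)/def2-TZVP//B3LYP-D3(BJ)/def2-SVP gives a barrier, counted from the separated molecules, that is 5.5 kcal/mol higher, in electronic energy in the gas phase. Next comes a level with another functional and another basis set. With B3LYP-D3(BJ)/def2-SVP as the reference, M06-2X/6-311+G(d,p)//B3LYP-D3(BJ)/def2-SVP gives a barrier, counted from the separated molecules, that is 2.4 kcal/mol higher, in electronic energy in the gas phase. Two levels remain, and each of them has its own functional. With B3LYP-D3(BJ)/def2-SVP as the reference, ωB97M-V/def2-TZVP//B3LYP-D3(BJ)/def2-SVP gives a barrier, counted from the separated molecules, that is 5.7 kcal/mol higher, in electronic energy in the gas phase. The remaining one uses the basis set of the level just before the previous one. With B3LYP-D3(BJ)/def2-SVP as the reference, ωB97X-D/6-311+G(d,p)//B3LYP-D3(BJ)/def2-SVP gives a barrier, counted from the separated molecules, that is 5.3 kcal/mol higher, in electronic energy in the gas phase.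

With the shifts in hand, we can turn to the barriers themselves, in the same order. With the saddle point and the minima on both sides kept as optimised at B3LYP-D3(BJ)/def2-SVP, the barrier in electronic energy above the separated molecules in the gas phase comes to 15.8 kcal/mol at B3LYP-D3(BJ)/def2-SVP, 26.8 kcal/mol at B3LYP/def2-SVP, 21.3 kcal/mol at B3LYP-D3(BJ)/def2-TZVP, 18.2 kcal/mol at M06-2X/6-311+G(d,p), 21.5 kcal/mol at ωB97M-V/def2-TZVP and 21.1 kcal/mol at ωB97X-D/6-311+G(d,p).

Now compare the two ends of the step, the separate reactants and the bridged product. The level of the geometry gives a reaction energy of -11.9 kcal/mol between the separate, relaxed molecules of the two sides, in electronic energy at B3LYP-D3(BJ)/def2-SVP in the gas phase. The same order of levels applies here too, and the next entry is a reaction energy of -2.0 kcal/mol between the separate, relaxed molecules of the two sides, in electronic energy at B3LYP/def2-SVP//B3LYP-D3(BJ)/def2-SVP in the gas phase. After it stands a reaction energy of -5.6 kcal/mol between the separate, relaxed molecules of the two sides, in electronic energy at B3LYP-D3(BJ)/def2-TZVP//B3LYP-D3(BJ)/def2-SVP in the gas phase. Then comes a reaction energy of -16.5 kcal/mol between the separate, relaxed molecules of the two sides, in electronic energy at M06-2X/6-311+G(d,p)//B3LYP-D3(BJ)/def2-SVP in the gas phase. Next the calculation has a reaction energy of -16.3 kcal/mol between the separate, relaxed molecules of the two sides, in electronic energy at ωB97M-V/def2-TZVP//B3LYP-D3(BJ)/def2-SVP in the gas phase. The sixth level gives a reaction energy of -14.6 kcal/mol between the separate, relaxed molecules of the two sides, in electronic energy at ωB97X-D/6-311+G(d,p)//B3LYP-D3(BJ)/def2-SVP in the gas phase.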